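`[N-:4]=[N+:1]=[O:8].COB(OC)[CH:9]=[CH2:7]>>COB(OC)[C@@H:9]1[N:4]=[N:1][O:8][CH2:7]1`

`[N-:4]=[N+:1]=[O:8].CC(C)(C)[CH:9]=[CH2:7]>>CC(C)(C)[C@H:9]1[N:4]=[N:1][O:8][CH2:7]1`

The two reactions shown share their class: either one, taken from left to right as drawn, is a 1,3-dipolar cycloaddition of nitrous oxide to an alkene.

The one change between the two structures is the group on C9: a dimethoxyboryl group in the dimethoxyboryl member, a tert-butyl group in the tert-butyl member. On the left-hand side of each reaction stand two separate molecules. One is nitrous oxide, a chain of three atoms with N1 in the middle, N4 at one end and O8 at the other; N1 carries a formal positive charge and N4 a formal negative one. The other is the alkene, whose double bond joins C9 to the methylene carbon C7. On the right-hand side stands a single molecule with a ring of five atoms, C9, N4, N1, O8 and C7, and the formal charges are gone. That ring holds two bonds absent from the left-hand side, O8-C7 and N4-C9, which form in both members. O8-N1 drops to a single bond, and C7-C9 drops to a single bond. The changed group is bonded directly to C9, an atom whose bonds change: on the left-hand side C9 is an alkene carbon, and on the right-hand side it is the ring carbon bonded to N4 and C7.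

Reactants and products keep the structures optimised at B3LYP-D3(BJ)/def2-SVP, at whichever level their energy is computed; only the level changes; the reaction energies stay electronic and in the gas phase; two reaction energies within 1.0 kcal/mol of each other are too close to call; otherwise the more negative one is named as the lower; either member's reaction energy is a difference between the separate, relaxed molecules of the two sides: right-hand side less left-hand side.

The dimethoxyboryl member has a reaction energy of -7.4 kcal/mol at B3LYP-D3(BJ)/def2-SVP, the tert-butyl member one of -9.3 kcal/mol, so that the tert-butyl member lies 1.9 kcal/mol lower.

At B3LYP-D3(BJ)/def2-TZVP the reaction energy of the dimethoxyboryl member is -3.3 kcal/mol and that of the tert-butyl member -5.3 kcal/mol: a difference of 2.0 kcal/mol, and the tert-butyl member lies lower.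

The difference, the tert-butyl member's reaction energy less the dimethoxyboryl member's, is itself a reaction energy: that of a formal exchange, the tert-butyl member's reaction run forwards and the dimethoxyboryl member's run backwards.

As the level changes, the dimethoxyboryl member's reaction energy shifts by +4.1 kcal/mol, the tert-butyl member's by +4.0 kcal/mol; that takes the difference from -1.9 kcal/mol to -2.0 kcal/mol: a change of 0.1 kcal/mol.

For 245 counted pairs from 216 reactions of the class, 0.4 kcal/mol is the median size of a difference's change, 3.9 kcal/mol that of a reaction energy's shift; in eight pairs out of ten the change is 0.8 kcal/mol or less; for the 179 pairs that can be ranked at B3LYP-D3(BJ)/def2-SVP, the ranking at B3LYP-D3(BJ)/def2-TZVP is the same in 162, reversed in none and too close to call in 17; this pair was itself counted for the class.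

On a further pair from this class, take the difference as it stands at B3LYP-D3(BJ)/def2-SVP and use that value at B3LYP-D3(BJ)/def2-TZVP: eight pairs out of ten stay within 0.8 kcal/mol; of the 179 ranked pairs the ranking survives in 162; a difference changes by 0.4 kcal/mol in the median, a reaction energy on its own shifts by 3.9 kcal/mol: at least twice as much; the 0.8 kcal/mol reflects how the differences scatter, not how accurate either level is.

The rule, applied to this pair, misses by 0.1 kcal/mol, within the 0.8 kcal/mol allowed; the ranking is the same both times: the tert-butyl member lies lower at B3LYP-D3(BJ)/def2-SVP and at B3LYP-D3(BJ)/def2-TZVP.

How often such an estimate holds was counted on some computed cases of the class; for further cases it may hold less often.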